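`C[CH:6]=[O:8].O[C:5]#[CH:2]`

Question: what does exchanging the methyl group on C5 of the alkyne for a hydroxy group do to the barrier of its ring closure with acetaldehyde, and what differs at the saddle point?

Read the structures as drawn. The aldehyde `C[CH:6]=[O:8]` is common to both members. It carries a methyl group and a hydrogen on C6, and O8 is doubly bonded to C6. The alkyne partner is `O[C:5]#[CH:2]` in the hydroxy member and `C[C:5]#[CH:2]` in the methyl member. In each, C2 is the terminal carbon with its hydrogen, and C5 is the inner carbon that bears the varied group. The products are `C[C@@H:6]1[O:8][C:5](O)=[CH:2]1` and `C[C:5]1=[CH:2][CH:6](C)[O:8]1`, each a ring of four atoms. Between reactants and product, C6-C2 forms and O8-C5 forms, C6-O8 drops to a single bond, and the triple bond between C5 and C2 becomes a double bond. The varied group sits directly on an atom that receives a new bond, namely the one to O8.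

From the structures alone, the forecaster reasoned that positive charge would gather on C5 at the saddle point. It reasoned that a lone pair of the hydroxy oxygen should support that charge strongly, and that it should also make C2 nucleophilic toward C6. The forecaster thought that a methyl group would give such support only weakly. The forecaster assumed that both products would be alike in their rings, so the difference was expected to arise at the saddle point. The forecaster expected the hydroxy member to have the lower barrier, with a gap of several units between the two.

On conventions: unless something else is named, an energy here is an electronic energy at B3LYP-D3/TZVP in the gas phase, and a barrier is counted from the separate reactants, each as the data set optimised it on its own. The energies are the RGD1 data set's own, at B3LYP-D3/TZVP; the set assigned each saddle point to its reaction with a trained classifier and reports no path followed from any of them at a DFT level; bond orders and charges are ours, at B3LYP-D3(BJ)/def2-SVP on the data set's geometries. As to which member lies below the other, the blind forecast that the hydroxy member would have the lower barrier holds: the barrier in electronic energy at B3LYP-D3/TZVP in the gas phase (above the separate reactants, each as the data set optimised it on its own) for the hydroxy member, 42.2 kcal/mol, is lower than that for the methyl member, 54.6 kcal/mol. For the size of the difference, the blind forecast of 6.0 kcal/mol for the gap by which the hydroxy member would lie below the other, both barriers taken in electronic energy at B3LYP-D3/TZVP in the gas phase (above the separate reactants, each as the data set optimised it on its own), came out 6.4 kcal/mol too small. Stated from one member to the other, the barrier in electronic energy at B3LYP-D3/TZVP in the gas phase (above the separate reactants, each as the data set optimised it on its own) of the hydroxy member lies 12.4 kcal/mol below that of the methyl member.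

Now the two saddle points, side by side. A word on terms: by bond order is meant the Wiberg bond order in the IAO basis, by charge the IAO charge, at B3LYP-D3(BJ)/def2-SVP on the data set's geometries. The varied group stands on C5. The bond to ask about at that atom is O8-C5, and with it comes its partner C6-C2. In the hydroxy member, C6-C2 is further along than O8-C5 at the transition state of the hydroxy member, and the optimised structure has 1.84 Å for C6-C2 and 2.11 Å for O8-C5 at the transition state of the hydroxy member. Turning to the other member, at the transition state of the methyl member, O8-C5 is less advanced than C6-C2, with 1.90 Å for C6-C2 and 2.08 Å for O8-C5 at the transition state of the methyl member. Setting the carbon-carbon distances against each other, C6-C2 at the transition state of the methyl member, 1.90 Å, is longer than that bond at the transition state of the hydroxy member, 1.84 Å. Several quantities do not separate the pair: the two members are about the same in the O8-C5 distance, the charge on C6 and the charge on C2, all at the transition state. On position, the transition state is early in both members.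

The charges on the two atoms of the carbon-oxygen contact come next. At the carbon that bears the group, the charge on C5 at the transition state of the hydroxy member, 0.40 e, is more positive than that at the transition state of the methyl member, 0.24 e. At the oxygen, the charge on O8 at the transition state of the hydroxy member, -0.68 e, is more negative than that at the transition state of the methyl member, -0.63 e. For the product side, the reaction energy in electronic energy at B3LYP-D3/TZVP in the gas phase (between the molecules of the two sides, each as the data set optimised it on its own) for the hydroxy member, -25.7 kcal/mol, is lower than that for the methyl member, -13.8 kcal/mol.

Which charge goes with the lower barrier in this pair?

In this pair the lower barrier in electronic energy at B3LYP-D3/TZVP in the gas phase goes with the more negative charge on O8 at the transition state.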